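The ethyl member: `CCC(C)(C)[C:1]#[CH:8].C[S:7][OH:3]>>CCC(C)(C)[C:1](=[CH2:8])[S@:7](C)=[O:3]`. The nitro member: `CC(C)([N+](=O)[O-])[C:1]#[CH:8].C[S:7][OH:3]>>CC(C)([N+](=O)[O-])[C:1](=[CH2:8])[S@@:7](C)=[O:3]`. Each of the two reactions drawn here, read from left to right, is a syn addition of a sulfenic acid to an alkyne over five centres, giving the vinyl sulfoxide.

The two alkynes differ in one group: the ethyl member carries an ethyl group where the nitro member carries a nitro group, drawn with a positive nitrogen and a negative oxygen. Each alkyne is terminal, with C8 as the end carbon, which bears a hydrogen, and C1 as the inner carbon. C1 is bonded to an unlabelled quaternary carbon that also bears two methyl groups, and the varied group stands on this carbon. That places the group two bonds from C1, on neither reacting atom but on an atom bonded to one. The partner in both reactions is methanesulfenic acid, in which S7 carries a methyl group and O3, and O3 carries H3. In both reactions two bonds form, C8-H3 and C1-S7, and one breaks, O3-H3. C8-C1, a triple bond in the alkyne, is drawn as a double bond in the product, and so is S7-O3, a single bond in the sulfenic acid. S7 remains bonded to O3 and to its methyl group. In each product C8 is a terminal methylene carbon, and C1 bears S7 and the quaternary carbon with its ethyl or nitro group.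

The level B3LYP-D3(BJ)/def2-SVP and the gas phase apply to every barrier here; each structure is optimised at B3LYP-D3(BJ)/def2-SVP, and the harmonic frequencies are computed on it at the same level; no lower barrier is named where the two lie within 1.0 kcal/mol; either member's barrier starts from the separated molecules; a free energy here means 298.15 K and an ideal gas at 1 atm for every molecule; the free energy, unlike the electronic energy, counts that two separate molecules give up free motion to reach one saddle point. In electronic energy, the ethyl member has a barrier of 6.5 kcal/mol and the nitro member one of 2.2 kcal/mol: the two lie 4.3 kcal/mol apart, and the nitro member has the lower barrier. The ethyl member's barrier stands at 17.2 kcal/mol and the nitro member's at 14.7 kcal/mol in free energy, a gap of 2.5 kcal/mol with the nitro member as the lower. With the change of the kind of energy the ethyl member's barrier moves by +10.7 kcal/mol and the nitro member's by +12.5 kcal/mol: the gap (the nitro member's barrier less the ethyl member's) goes from -4.3 kcal/mol to -2.5 kcal/mol and so moves by 1.8 kcal/mol. With 212 pairs of 169 reactions of this class counted, a barrier's move has a median size of 10.8 kcal/mol, a gap's move one of 0.3 kcal/mol, and eight of ten gaps move by no more than 0.7 kcal/mol; where the gap is called in electronic energy, in 99 pairs, the order holds in free energy in 86, turns in none and is too close to call in 13; this pair is among those counted. If a further pair of this class is in question, what the gap is in electronic energy serves as the estimate in free energy, and eight of ten stay within 0.7 kcal/mol of that; against a gap's 0.3 kcal/mol, a barrier's own median move is 10.8 kcal/mol: twice as much or more; none of these numbers says how accurate the harmonic treatment is. This pair's own move of the gap, 1.8 kcal/mol, lies beyond the 0.7 kcal/mol that covers eight cases of ten; the nitro member has the lower barrier in electronic energy and in free energy alike: the order holds.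

How often such an estimate holds was counted on some computed cases of the class; for further cases it may hold less often.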